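`CC(=O)N(C)[CH2:7][CH2:6][S@:3](C)=[O:8]`

An amide nitrogen sits on C7 and the sulfoxide sulfur S3 sits on C6 in the reaction as drawn, `CC(=O)N(C)[CH2:7][CH2:6][S@:3](C)=[O:8]>>CC(=O)N(C)[CH:7]=[CH2:6].C[S:3][OH:8]`. As drawn, from left to right, this step is a sulfoxide syn elimination. C7 and C6 are two methylene carbons joined by a single bond, and H7 is one of the two hydrogens on C7. Besides C7, the nitrogen bears a methyl group and an acetyl group. Besides C6, S3 bears a methyl group and the oxygen O8, and S3 is a stereocentre as drawn. H7 passes from C7 to O8: the H7-C7 bond breaks and the H7-O8 bond forms. The C6-S3 bond breaks. The C7-C6 bond rises to a double bond, and the S3-O8 bond drops to a single bond. One molecule gives two products. The first is `[CH2:6]=[CH:7]N(C)C(C)=O`, an amide with a vinyl group on its nitrogen, in which C7 holds the nitrogen and one hydrogen and C6 is the methylene end. The second is `C[S:3][OH:8]`, methanesulfenic acid, in which S3 is bonded to its methyl group and to O8, and O8 carries the former H7. Barriers are told in electronic energy, at B3LYP-D3(BJ)/def2-SVP; each barrier stands above the reactant at its lowest located minimum; the structures are the gas-phase ones throughout, and a solvent model is laid on them in single-point calculations. From the gas phase to a conductor-like polarizable continuum model of toluene this step's barrier goes from 29.3 kcal/mol to 29.8 kcal/mol; the shift with the change of medium is +0.5 kcal/mol. Taking the 106 counted steps of the class together, a median shift of +1.1 kcal/mol is found, and a span of +0.4 kcal/mol to +1.6 kcal/mol for eight of ten; this step, itself counted, lies within that span. Should a further step of the class come up, add 1.1 kcal/mol to its barrier in the gas phase to estimate the one in the conductor-like model of toluene; the margin on that is 0.7 kcal/mol (so far does the span reach from its median); the margin tells how well the one medium's barrier can stand in for the other's, nothing on the continuum model's accuracy; more than half of the median shift is margin here (0.7 kcal/mol of 1.1 kcal/mol): the direction carries to a further step, the size much less so. With this step's own numbers the rule reads 29.3 kcal/mol plus 1.1 kcal/mol, or 30.4 kcal/mol; the barrier computed in the conductor-like model of toluene is 29.8 kcal/mol, a distance of 0.6 kcal/mol, inside the margin; the barrier in the gas phase, left as it is, lies 0.5 kcal/mol from the value computed in the conductor-like model of toluene: nearer than the rule's estimate. This step's gas-phase barrier is better taken from ωB97M-V/def2-TZVP, which on the same geometries gives 42.4 kcal/mol.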